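As drawn, the reactant `C=N[C:7](=[O:1])[CH:4](O)[CH3:6]` has an acyl carbon, C7, that carries the carbonyl oxygen O1 and an imine-type nitrogen bearing a terminal methylene group. Its neighbour C4 bears a hydrogen, a hydroxyl group and the methyl carbon C6. In the product `C=N[C:7]1([CH3:6])[O:1][CH:4]1O` a ring of three atoms appears, made of C7, O1 and C4. The methyl group now stands on C7, while C4 keeps its hydrogen and its hydroxyl group. Reading the two structures against each other, C4-C6 breaks, C6-C7 forms and C4-O1 forms, and C7-O1 drops to a single bond. No charge is drawn on either side, and no further molecule takes part.

From the structures alone, the forecaster reasoned that a methyl group has neither a lone pair nor a pi system with which to bridge. It reasoned that the old bond to the methyl carbon should therefore stretch before the new one could offer any compensation, so that the breaking bond would change ahead of the forming carbon-carbon bond. The oxygen was expected to swing onto C4 only once C7 had become tetrahedral, which would give a migration phase and then a ring-closing phase over a single saddle point. The forecaster judged that the product should lie above the reactant in energy, and it concluded that the transition state would be late. With no charge and no catalyst to help, it expected a very high barrier.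

Two conventions are needed to follow the path. For the energies, barriers are counted from the minimum at the reactant end of the path; unless something else is named they are given in electronic energy, in the gas phase, at B3LYP-D3(BJ)/def2-SVP. For the bonds, by bond order is meant the Wiberg bond order in the IAO basis.

The place to look at the start of the stretch is the methyl carbon and its distances to C4 and to C7: at 2% of the stretch of the path in which the bonds change the electronic energy at B3LYP-D3(BJ)/def2-SVP in the gas phase is 25.0 kcal/mol above the minimum at the reactant end of the path, with C6-C7 at 2.20 Å (bond order 0.06), C4-O1 at 2.36 Å (0.07), C4-C6 at 1.68 Å (0.89). What to watch next is the position of C6 between its two carbon partners, and the separation of O1 from C4, at the top of the profile. There, at 46% of that stretch the energy is 74.0 kcal/mol, with C6-C7 at 1.67 Å (bond order 0.72), C4-O1 at 2.31 Å (0.22), C4-C6 at 2.27 Å (0.17). This is the saddle point, where the reacting atoms form a ring of four atoms, and the transition state lies at 46% of the stretch of the path in which the bonds change.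

For the height of the profile the calculation gives a barrier in electronic energy above the minimum at the reactant end of the path at B3LYP-D3(BJ)/def2-SVP in the gas phase that comes to 74.0 kcal/mol. A single-point evaluation on the same geometries yields a barrier in electronic energy above the minimum at the reactant end of the path at ωB97M-V/def2-TZVP//B3LYP-D3(BJ)/def2-SVP in the gas phase that comes to 72.7 kcal/mol. With regard to this height, the blind forecast of 72.0 kcal/mol for the barrier in electronic energy above the minimum at the reactant end of the path at B3LYP-D3(BJ)/def2-SVP in the gas phase lies 2.0 kcal/mol under the calculated value and counts as a hit.

Where the saddle point stands among the bond changes is a separate matter: the blind forecast that the transition state would be late does not hold: judged by how far the bond changes have come, the transition state is central.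

Do the bonds change together or one after the other? For the ring closure against the methyl transfer the calculation is definite: along the path C6-C7 changes before C4-O1. Likewise, along the path C4-O1 lags behind C4-C6. The two carbon-carbon bonds are a different case, and the blind forecast that C4-C6 would change before C6-C7 along the path has the numbers leaning in its favour: the bond orders at the saddle point put C4-C6 ahead, though the lead is not wide enough on every measure for a firm call. As to the overall form of the path, the forecast that the path would run in two stages does not hold: the path runs in one stage.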